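Start with what sits on the reacting carbons in `O=[C:8]=[CH:6]Br.CCO[CH:9]=[CH2:3]>>CCO[C@H:9]1[C@H:6](Br)[C:8](=O)[CH2:3]1`. As drawn, from left to right, this step is a [2+2] cycloaddition of a ketene with an alkene to a cyclobutanone.

One molecule is a ketene with a bromine on it. Its central carbon, C8, is double-bonded to oxygen and to C6, and C6 bears the bromine and one hydrogen. The other molecule is ethyl vinyl ether. Its alkene carbons are C9, which bears the ethoxy group and one hydrogen, and C3, a methylene end. Two bonds form: C6-C9 joins the bromine-bearing carbon to the ethoxy-bearing carbon, and C8-C3 joins the central ketene carbon to the methylene end. C6-C8 drops to a single bond, and C3-C9 drops to a single bond. What is new in the product is a four-membered carbon ring. Its ketone carbon is C8, and the bromine and the ethoxy group stand on neighbouring ring carbons, C6 and C9.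

In this class two molecules meet at the saddle point; level, geometries and harmonic frequencies: B3LYP-D3(BJ)/def2-SVP; ideal gases, 298.15 K, 1 atm each; barriers count from the separated molecules. To reach a free energy of activation the electronic barrier is corrected for zero-point energy, for thermal enthalpy and, through minus the temperature times its change, for entropy. This step shows 6.5 kcal/mol as electronic barrier and 19.9 kcal/mol in free energy, hence a correction of +13.4 kcal/mol. Taken alone the entropy term amounts to +12.5 kcal/mol; joining two freely moving molecules into one unit at the saddle point trades translation and rotation for vibration. The class is counted over 80 steps: their median correction is +13.9 kcal/mol, and four in five of them fall between +12.9 kcal/mol and +15.1 kcal/mol; the step told here lies inside that range. On a further step of the class add 13.9 kcal/mol to the electronic barrier and keep a margin of 1.2 kcal/mol: that held in at least four of five counted steps. 6.5 kcal/mol plus 13.9 kcal/mol makes 20.4 kcal/mol; computed: 19.9 kcal/mol; the gap, 0.5 kcal/mol, lies inside the margin.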